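The 1,3-dioxolan-2-yl member: `C[C@@:5]1(C2OCCO2)[CH2:3][O:6][C:4]1=O>>C[C:5](C1OCCO1)=[CH2:3].O=[C:4]=[O:6]`

The cyanomethyl member: `C[C@@:5]1(CC#N)[CH2:3][O:6][C:4]1=O>>C[C:5](CC#N)=[CH2:3].O=[C:4]=[O:6]`

Taken from left to right as drawn, each of the two reactions is a loss of carbon dioxide from a beta-lactone ([2+2] cycloreversion to an alkene).

Same in both: one molecule on the left-hand side, two on the right-hand side. The left-hand molecule holds a four-membered ring of three carbons and one oxygen. The right-hand side is an alkene plus carbon dioxide. Going round the ring: C5, C3, O6, C4, with C4 the carbonyl carbon and C3 a methylene. C5-C4 breaks and C3-O6 breaks, and the ring is gone. C5-C3 rises to a double bond, the one of the alkene. O6-C4 rises to a double bond, and C4 ends up as the carbon of carbon dioxide.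

The one change between members is the group on C5. In the 1,3-dioxolan-2-yl member it is a five-membered ring with two oxygens, joined to C5 through the ring carbon between those oxygens. In the cyanomethyl member it is a methylene carrying a cyano group, joined to C5 through the methylene carbon; the cyano group stands one atom away from C5. On the left-hand side, either group sits on C5 as a ring atom, directly on an atom whose bonds change. On the right-hand side, it sits on C5 as an alkene carbon.

A difference of 1.0 kcal/mol or less is too close to call; above that, the lower reaction energy is the more negative or less positive one; neither the level nor the medium changes: each number is a reaction energy at B3LYP-D3(BJ)/def2-SVP in the gas phase; a reaction energy is, for both members, the difference between the separate, relaxed molecules of the two sides, left-hand side subtracted from right-hand side; the four numbers rest on the structures optimised at B3LYP-D3(BJ)/def2-SVP, on which the harmonic frequencies are computed at the same level; each free energy is that of ideal gases at 1 atm and 298.15 K; where one molecule becomes two, vibration is traded for the free motion of a further molecule, and the entropy so gained puts the reaction energy in free energy below the electronic one.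

For the reaction energy in electronic energy the calculation returns -8.1 kcal/mol for the 1,3-dioxolan-2-yl member and -12.1 kcal/mol for the cyanomethyl member; the cyanomethyl member's reaction energy is the lower of the two, by 4.0 kcal/mol.

Taken in free energy, the reaction energy is -22.7 kcal/mol in the 1,3-dioxolan-2-yl member's case and -26.2 kcal/mol in the cyanomethyl member's: the cyanomethyl member is lower in reaction energy by 3.5 kcal/mol.

The cyanomethyl member's reaction energy less the 1,3-dioxolan-2-yl member's equals the energy of an exchange on paper, in which the cyanomethyl member's reaction runs forwards and the 1,3-dioxolan-2-yl member's backwards.

The 1,3-dioxolan-2-yl member's reaction energy shifts by -14.6 kcal/mol between electronic energy and free energy; the cyanomethyl member's shifts by -14.1 kcal/mol; with its sign, the difference is -4.0 kcal/mol before and -3.5 kcal/mol after the change, 0.5 kcal/mol apart.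

For 196 counted pairs from 106 reactions of the class, 0.4 kcal/mol is the median size of a difference's change, 13.7 kcal/mol that of a reaction energy's shift; in eight pairs out of ten the change is 0.7 kcal/mol or less; for the 140 pairs that can be ranked in electronic energy, the ranking in free energy is the same in 133, reversed in none and too close to call in 7; this pair was itself counted for the class.

If a pair is a new one of this class, take the difference in free energy to be its value in electronic energy: within 0.7 kcal/mol of that value eight times out of ten; in 133 of the 140 ranked pairs the lower member stays the same; one reaction energy alone shifts by 13.7 kcal/mol in the median, at least double the 0.4 kcal/mol of a difference; whether the harmonic treatment is right in itself, these counts do not say.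

This pair's own difference changes by 0.5 kcal/mol between the two settings, within the rule's 0.7 kcal/mol; the ranking is the same both times: the cyanomethyl member lies lower in electronic energy and in free energy.

How often such an estimate holds was counted on some computed cases of the class; for further cases it may hold less often.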